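`c1ccc(C/[CH:5]=[S+:2]/[O-:1])cc1.CC(=O)[C:4]#[CH:6]`

The ring comes first: five reacting atoms, O1, S2, C5, C4 and C6. I need them on the page, so I write the step out in full: `c1ccc(C/[CH:5]=[S+:2]/[O-:1])cc1.CC(=O)[C:4]#[CH:6]>>CC(=O)[C:4]1=[CH:6][O:1][S:2][C@@H:5]1Cc1ccccc1`.

The step drawn here, read from left to right, is a 1,3-dipolar cycloaddition of a sulfine (a thiocarbonyl oxide) to an alkyne.

Now I read the left side, one partner at a time. In the sulfine, S2 sits between two atoms. It is doubly bonded to C5 and singly bonded to O1. S2 carries the plus charge and O1 carries the minus charge. C5 bears one hydrogen and a benzyl group. In the alkyne, C4 and C6 share the triple bond. C4 bears the acetyl group and C6 bears a hydrogen.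

Next, the right side. The drawn product has a ring of five members, and no formal charges remain. O1 is now bonded to S2 and to C6. C5 is bonded to S2 and to C4.

I list what has to change. Two bonds form: C5-C4 and O1-C6. C5-S2 drops to a single bond. C4-C6 is triple on the left and double on the right.

That leaves three things open. Where on the path does the transition state lie? How high is the barrier? Do C5-C4 and O1-C6 change together or one after the other?

I settle the conventions now. For the energies, barriers are counted from the complex of the two partners; unless something else is named they are given in electronic energy, in the gas phase, at B3LYP-D3(BJ)/def2-SVP. For the bonds, bond orders are Wiberg bond orders in the IAO basis.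

I start with the two gaps that have to close, the one between C5 and C4 and the one between O1 and C6. Here is the ring on the way up.

26% into the stretch of the path in which the bonds change, the electronic energy at B3LYP-D3(BJ)/def2-SVP in the gas phase stands at 12.4 kcal/mol above the complex of the two partners; C5-C4 is 2.53 Å long (bond order 0.14), O1-C6 is 2.06 Å long (0.28).

My next stop is the top of the climb. Where is it?

The transition state lies at 35% of the stretch of the path in which the bonds change.

Judged by how far the bond changes have come, the transition state is early.

Then the height, my second open point. The calculation finds a 13.7 kcal/mol barrier in electronic energy above the complex of the two partners at B3LYP-D3(BJ)/def2-SVP in the gas phase. Beside it I set a 21.6 kcal/mol barrier in electronic energy above the complex of the two partners at ωB97M-V/def2-TZVP//B3LYP-D3(BJ)/def2-SVP in the gas phase.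

Now I take the two new bonds one at a time, for the question of their order.

C5-C4 is half changed at 53% of the stretch of the path in which the bonds change.

O1-C6 is half changed at 44% of that stretch.

I also want the shape of the whole change.

Along the path the bonds change in one stage.

One more place on the path remains, and I look at the same two distances there.

98% into the stretch of the path in which the bonds change, the electronic energy at B3LYP-D3(BJ)/def2-SVP in the gas phase stands at 43.1 kcal/mol below the complex of the two partners; C5-C4 is 1.57 Å long (bond order 0.95), O1-C6 is 1.37 Å long (1.08).

The point at 98% of that stretch is not the path's end: its energy stands 22.7 kcal/mol above the minimum at the product end of the path.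

The step as a whole comes out at a -65.8 kcal/mol reaction energy in electronic energy between the minima at the two ends of the path at B3LYP-D3(BJ)/def2-SVP in the gas phase. A basis as small as def2-SVP describes oxidised sulfur poorly. On the same geometries the more reliable ωB97M-V/def2-TZVP gives this step a reaction energy of -55.5 kcal/mol.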